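`CC(=O)[C:1]#[N+:5][O-:2].C[C:9]#[C:8]c1cccnc1`

An acetyl group sits on C1 of the first molecule, while a methyl group sits on C9 and a pyridine ring on C8 of the second, in the reaction `CC(=O)[C:1]#[N+:5][O-:2].C[C:9]#[C:8]c1cccnc1>>CC(=O)[c:1]1[n:5][o:2][c:8](-c2cccnc2)[c:9]1C`. The step drawn here, read from left to right, is a 1,3-dipolar cycloaddition of a nitrile oxide to an alkyne.

The nitrile oxide `CC(=O)[C:1]#[N+:5][O-:2]` carries its reacting atoms in the chain C1, N5, O2. C1 is triply bonded to N5, which bears the formal positive charge, and O2 is singly bonded to N5 and bears the formal negative charge. The only other neighbour of C1 is the carbonyl carbon of the acetyl group. The alkyne `C[C:9]#[C:8]c1cccnc1` has its triple bond between C8 and C9, and neither of these atoms bears hydrogen. The pyridine ring is joined to C8 through a ring carbon that is separated from the ring nitrogen by one carbon. Two bonds form in the step. C1-C9 joins the carbon end of the nitrile oxide to the alkyne carbon that bears the methyl group, and O2-C8 joins the oxygen end to the alkyne carbon that bears the pyridine ring. The new ring of five atoms in the product `CC(=O)[c:1]1[n:5][o:2][c:8](-c2cccnc2)[c:9]1C`, an isoxazole, holds C1, N5, O2, C8 and C9, and it bears the acetyl group on C1, the methyl group on C9 and the pyridine ring on C8. The formal charges of the nitrile oxide are absent from this structure.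

Electronic energies in the gas phase, barriers from the separated molecules; both levels on geometries from B3LYP-D3(BJ)/def2-SVP. At M06-2X/def2-TZVP this step's barrier is 17.2 kcal/mol, at ωB97M-V/def2-TZVP 14.6 kcal/mol: a move by -2.6 kcal/mol. Over 138 steps of the class, computed alike, that change has a median of -3.0 kcal/mol; its middle eight tenths run from -3.8 kcal/mol to -1.6 kcal/mol: this step lies inside that span. Take the barrier at M06-2X/def2-TZVP of a next step computed alike and add the median of its class; the barrier at ωB97M-V/def2-TZVP should lie within 1.4 kcal/mol of that: in the class itself that held for eight of ten or more of the steps. For this step the sum of 17.2 kcal/mol and the median is 14.2 kcal/mol; the barrier at ωB97M-V/def2-TZVP is 14.6 kcal/mol, 0.4 kcal/mol away, within the allowance; without the median the distance is 2.6 kcal/mol. The 138 steps counted include this step.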